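Two bonds have to be made in `O=[C:5]=[CH:9]F.c1csc([CH:8]=[O:7])c1>>O=[C:5]1[C@H:9](F)[C@@H:8](c2cccs2)[O:7]1`: C9-C8 and C5-O7. The step drawn here, read from left to right, is a [2+2] cycloaddition of a ketene with a carbonyl compound to a beta-lactone.

Look at the left-hand side with me. What is the ketene here? It is `O=[C:5]=[CH:9]F`: C5 carries an oxygen by a double bond and is joined by another double bond to C9, and C9 bears one fluorine and one hydrogen. And its partner? You have `[O:7]=[CH:8]c1cccs1`, an aldehyde. Its carbon, C8, carries one hydrogen, is doubly bonded to O7, and is attached to a five-membered thiophene ring, at the ring carbon next to the sulfur.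

Now pair the atoms for yourself. Which end of the ketene meets which end of the aldehyde? C9 meets C8, which gives the new carbon-carbon bond, and C5 meets O7, which gives the new carbon-oxygen bond. Does any bond break outright? None does, as drawn: two double bonds each give way to a single bond. C9-C5 drops to a single bond, and C8-O7 drops to a single bond. The double bond from C5 to its carbonyl oxygen stays as drawn, and so do the thiophene ring and the fluorine.

What do you get on the right? You get `O=[C:5]1[O:7][C@H:8](c2cccs2)[C@H:9]1F`, with a new four-membered ring of C5, C9, C8 and O7. C5 now bears its carbonyl oxygen, O7 and C9; C9 bears fluorine, hydrogen, C5 and C8; C8 bears the thiophene ring, hydrogen, O7 and C9. The drawing fixes one configuration at each of C9 and C8.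

On geometries from B3LYP-D3(BJ)/def2-SVP throughout: electronic energies in the gas phase, with barriers from the separated molecules. At B3LYP/def2-SVP this step's barrier is 7.8 kcal/mol, at B3LYP-D3(BJ)/def2-SVP 3.9 kcal/mol: a move by -3.9 kcal/mol. Of its class 357 steps are computed alike: for them that move has a median of -5.8 kcal/mol, and eight of ten lie between -7.6 kcal/mol and -4.4 kcal/mol: this step lies over the upper end of that span. Add the class's median to a barrier at B3LYP/def2-SVP: in eight of ten or more of these steps the sum lay within 1.8 kcal/mol of the barrier at B3LYP-D3(BJ)/def2-SVP; on a next step of the class allow for as much. This step's own sum, 2.0 kcal/mol, misses its barrier at B3LYP-D3(BJ)/def2-SVP by 1.9 kcal/mol: more than the allowance.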